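`CC(C)(C)[CH:3]=[N+:5]=[N-:9].FC(F)[C:6]#[CH:2]>>CC(C)(C)[C@H:3]1[N:5]=[N:9][CH:2]=[C:6]1C(F)F`

`c1ccc([CH:3]=[N+:5]=[N-:9])cc1.FC(F)[C:6]#[CH:2]>>FC(F)[C:6]1=[CH:2][N:9]=[N:5][C@H:3]1c1ccccc1`

The two reactions drawn here belong to one class: read from left to right, each is a 1,3-dipolar cycloaddition of a diazo compound to an alkyne.

The one change between the two structures is the group on C3: the tert-butyl member carries a tert-butyl group there, and the phenyl member carries a phenyl ring. Everything else in the drawing is the same. Each member pairs a diazo compound with the same alkyne, a three-carbon molecule whose terminal carbon C2 holds one hydrogen and whose inner carbon C6 holds a difluoromethyl group. In the diazo compound, C3 holds one hydrogen and the changed group and is doubly bonded to N5, which bears a formal plus charge; N5 is bonded to the end nitrogen N9, which bears a formal minus charge.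

In both reactions two new bonds form, C3-C6 and N9-C2. C3-N5 drops to a single bond, and the triple bond C6-C2 drops to a double bond. No atom leaves either molecule. The changed group sits directly on C3, an atom that gains a bond. Each product is a five-membered ring of C3, N5, N9, C2 and C6, with double bonds between N5 and N9 and between C2 and C6. C3 is now a ring carbon with one hydrogen and the changed group, and the difluoromethyl group stays on C6.

Every barrier below is an electronic energy in the gas phase; no structure is optimised anew for either level: the geometries are those of B3LYP-D3(BJ)/def2-SVP; either member's barrier starts from the separated molecules; two barriers that lie 1.0 kcal/mol or less apart count as too close to call.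

At M06-2X/def2-TZVP the calculation gives 10.3 kcal/mol for the tert-butyl member and 12.7 kcal/mol for the phenyl member; the tert-butyl member's is the lower by 2.4 kcal/mol.

At ωB97M-V/def2-TZVP one finds a barrier of 9.1 kcal/mol for the tert-butyl member and of 11.0 kcal/mol for the phenyl member; the tert-butyl member's is the lower by 1.9 kcal/mol.

The barriers move by -1.2 kcal/mol for the tert-butyl member and by -1.7 kcal/mol for the phenyl member between M06-2X/def2-TZVP and ωB97M-V/def2-TZVP; the gap, the phenyl member's barrier less the tert-butyl member's, goes from +2.4 kcal/mol to +1.9 kcal/mol: a move of 0.5 kcal/mol.

With 329 pairs of 315 reactions of this class counted, by size, the median move is 1.7 kcal/mol for a barrier and 0.2 kcal/mol for a gap, and eight gaps of ten move by 0.5 kcal/mol or less; where the gap is called at M06-2X/def2-TZVP, in 252 pairs, the order holds at ωB97M-V/def2-TZVP in 239, turns in none and is too close to call in 13; this pair is one of those counted.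

Should a further pair of this class come up, the gap at ωB97M-V/def2-TZVP is estimated as the gap at M06-2X/def2-TZVP, plus or minus 0.5 kcal/mol in eight cases of ten; a single barrier is another matter: its median move, 1.7 kcal/mol, is at least twice the gap's, 0.2 kcal/mol; these numbers leave aside how near either level comes to the truth.

This pair's own move of the gap, 0.5 kcal/mol, lies within the 0.5 kcal/mol of eight in ten; the tert-butyl member has the lower barrier at M06-2X/def2-TZVP and at ωB97M-V/def2-TZVP alike: the order holds.

How often such an estimate holds was counted on some computed cases of the class; for further cases it may hold less often.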